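Start with what hangs on the reacting carbons in the drawing: `COC(=O)[c:2]1c(=O)o[cH:6][cH:1][cH:5]1.NC(=O)[CH:4]=[CH2:8]>>COC(=O)[C@@:2]12C(=O)O[C@@H:6]([CH:1]=[CH:5]1)[CH2:8][C@H:4]2C(N)=O`. The step drawn here, read from left to right, is a Diels-Alder reaction of a 2-pyrone with an alkene. C2 of the pyrone carries a methyl ester and is bonded to the lactone carbonyl carbon of the ring. C6, at the far end of the diene, is bonded to the ring oxygen and carries one hydrogen. Between these two ends stand C5 and C1, each with one hydrogen. On the alkene, C4 carries the amide group and one hydrogen, and C8 is a methylene end. The left side therefore holds two molecules: a pyrone with a six-membered ring and its ester, and acrylamide. The right side holds one molecule, a bridged lactone.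

Two bonds are new, C2-C4 and C6-C8, and no bond breaks outright. C4-C8 drops to a single bond. C2-C5 and C1-C6, drawn double in the pyrone, each drop to a single bond, and C5-C1 rises to a double bond. In the product, C2 has four carbon neighbours: the ester carbon, the lactone carbonyl carbon, C5 and C4. C6 is bonded to the ring oxygen, C1, C8 and its hydrogen. These two carbons are the bridgeheads, and three bridges join them: the alkene C5-C1, the lactone carbonyl carbon with the ring oxygen, and C4-C8. The ester on C2 and the amide on C4 now sit on neighbouring carbons, and the product is drawn with defined stereocentres at C2, C4 and C6.

One set of geometries, optimised at B3LYP-D3(BJ)/def2-SVP, serves both levels; each reaction energy is taken between the separate, relaxed molecules of the two sides; all energies are electronic energies in the gas phase. This step's reaction energy is -30.0 kcal/mol at B3LYP-D3(BJ)/def2-SVP and -21.6 kcal/mol at B3LYP-D3(BJ)/def2-TZVP; that is a shift of +8.4 kcal/mol. In this class, with 317 steps counted, the median shift is +7.0 kcal/mol, with eight of ten between +6.2 kcal/mol and +8.4 kcal/mol; this step, one of those counted, lies at the upper end of that span. On a further step of the class, the class's rule gives that step's reaction energy at B3LYP-D3(BJ)/def2-TZVP as the one at B3LYP-D3(BJ)/def2-SVP plus 7.0 kcal/mol, usually to within 1.4 kcal/mol, as far as that span reaches from the median; such a margin covers the move from one level to the other and says nothing of the error left at the second. On this step: -30.0 kcal/mol plus 7.0 kcal/mol gives -23.0 kcal/mol, against -21.6 kcal/mol at B3LYP-D3(BJ)/def2-TZVP, a gap of 1.4 kcal/mol, inside the margin.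

How often such an estimate holds was counted on some computed cases of the class; for further cases it may hold less often.

For steps of this kind the more reliable ωB97M-V/def2-TZVP puts the reaction energy about 12 kcal/mol lower than B3LYP-D3(BJ)/def2-TZVP does, which would make it about -34 kcal/mol for this step.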